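The forecaster could see two drawn reactants, `OC[CH-:3][NH+:4]=[CH2:6]` and `N[CH:5]=O`, the single product `N[C:5](=O)[CH2:6][NH:4][CH2:3]CO`, and the list of bonds that change. It could see no geometry and no energy. What the drawings say is plain enough. In the reactants C3 carries a formal negative charge and N4 a formal positive one, and H5 sits on the carbonyl carbon C5 of the amide. In the product the former H5 is on C3, and C5 is bonded to the methylene carbon C6. Between the two pictures C3-H5 forms, C6-C5 forms, and C5-H5 breaks. The reacting atoms C3, N4, C6, C5 and H5 make up a ring of five atoms at the transition state.

The forecaster reasoned that a charge-separated reactant going to a neutral saturated amine should release a great deal of energy. From that it expected a transition state that looks like the reactants, an early one. On the other side, the forecaster argued that the bond from C5 to H5 is strong and not very acidic. It thought that the amide nitrogen would make C5 a poorer partner for a carbon nucleophile. It also expected the small ring to force a bent hydrogen transfer. The forecaster concluded that breaking a single bond should cost more than engaging a double bond, so that the barrier should be neither trivial nor prohibitive. For the geometry, the forecaster pictured C5-H5 as noticeably stretched but not drastically so. It expected C6-C5 to be long at the saddle point, well short of its final value.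

The RGD1 data set reports no path followed from this saddle point at a DFT level; it assigned the saddle point to this reaction with a trained classifier. The saddle point and the energies are the set's: electronic energies at B3LYP-D3/TZVP in the gas phase, each side as the set optimised it, each molecule on its own. Ours, at B3LYP-D3(BJ)/def2-SVP on the set's geometries, are the bond orders (Wiberg, IAO basis) and the IAO charges.

The geometry comes before the energies. The optimised saddle point has C5-H5 at 1.29 Å at the transition state. The forecast of 1.30 Å for C5-H5 is 0.01 Å longer than the calculated value and counts as a hit. The new carbon-carbon contact is the next thing to look at, and the same structure shows C6-C5 at 2.10 Å. On that distance, the forecast of 2.40 Å for C6-C5 is 0.30 Å longer than the calculated value. The third changing bond appears as C3-H5 at 1.56 Å.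

Bond orders give a second view of the same picture: C5-H5 with a bond order of 0.57, C6-C5 with a bond order of 0.40 and C3-H5 with a bond order of 0.34. The two bonds from N4 stand beside them, C3-N4 with a bond order of 1.23 and C6-N4 with a bond order of 1.26. As shares of the whole change, on average the three forming and breaking bonds stand at 38% of their change in bond order. As to the look of the transition state, the blind forecast that the transition state would be early holds: this is an early transition state.

Now the energies. Comparing product and reactants, the calculation finds a reaction energy that comes to -53.3 kcal/mol. The way back has a reverse barrier of 68.7 kcal/mol above the product. In the forward direction the computed result is a barrier of 15.5 kcal/mol above the separate reactants. For this height, the blind forecast of 20.0 kcal/mol for the barrier lies 4.5 kcal/mol over the calculated value.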